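Two reactions are set side by side: `CC[C@@:1]1(c2ccc(Br)cc2)[CH2:2][C:3](=O)[O:8]1>>CC[C:1](c1ccc(Br)cc1)=[CH2:2].O=[C:3]=[O:8]` and `CC[C@@:1]1(c2cc(F)cc(F)c2)[CH2:2][C:3](=O)[O:8]1>>CC[C:1](c1cc(F)cc(F)c1)=[CH2:2].O=[C:3]=[O:8]`. Read from left to right, both reactions drawn here are of one class: each is a loss of carbon dioxide from a beta-lactone ([2+2] cycloreversion to an alkene).

The 4-bromophenyl member and the 3,5-difluorophenyl member differ at one place, the aryl group on C1. In the 4-bromophenyl member that benzene ring carries a bromine atom opposite its point of attachment. In the 3,5-difluorophenyl member it carries two fluorine atoms, one on each of the two meta positions. Each reactant is a four-membered ring of three carbons and one oxygen. Going round it, C1 is bonded to C2, C2 to C3, C3 to O8, and O8 back to C1. C2 is a methylene group, and C3 is the carbonyl carbon, with its second oxygen outside the ring. C1 also bears an ethyl group alongside the aryl group. The changed group therefore sits directly on a reacting atom, C1, which loses its bond to O8, while the halogen atoms stand on the aryl ring, away from the labelled atoms. In both members, C2-C3 breaks and C1-O8 breaks, and no two atoms that were apart become bonded. C2-C1 rises to a double bond, and O8-C3 rises to a double bond. The products are carbon dioxide, built from C3, O8 and the carbonyl oxygen, and an alkene whose C1 holds the ethyl and aryl groups and whose C2 is a terminal methylene.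

No lower barrier is named where the two lie within 1.0 kcal/mol; the numbers compared are electronic energies in the gas phase; both levels are asked on one set of geometries, optimised at B3LYP-D3(BJ)/def2-SVP; either member's barrier starts from the reactant at its lowest located minimum. At B3LYP-D3(BJ)/def2-SVP, the 4-bromophenyl member has a barrier of 31.8 kcal/mol and the 3,5-difluorophenyl member one of 34.0 kcal/mol; the gap is 2.2 kcal/mol, and the lower barrier is the 4-bromophenyl member's. At ωB97M-V/def2-TZVP the calculation gives 38.8 kcal/mol for the 4-bromophenyl member and 40.2 kcal/mol for the 3,5-difluorophenyl member: the two lie 1.4 kcal/mol apart, and the 4-bromophenyl member has the lower barrier. The 4-bromophenyl member's barrier moves by +7.0 kcal/mol from B3LYP-D3(BJ)/def2-SVP to ωB97M-V/def2-TZVP, the 3,5-difluorophenyl member's by +6.2 kcal/mol: the gap (the 3,5-difluorophenyl member's barrier less the 4-bromophenyl member's) goes from +2.2 kcal/mol to +1.4 kcal/mol and so moves by 0.8 kcal/mol. Across 196 counted pairs of 106 reactions in this class, the sizes of the moves have these medians: 6.1 kcal/mol for a barrier, 0.8 kcal/mol for a gap; for eight of ten gaps the move is 2.0 kcal/mol or less; among the 151 pairs with a called gap at B3LYP-D3(BJ)/def2-SVP the order is the same at ωB97M-V/def2-TZVP for 119, the other way round for 4 and too close to call for 28; the count holds this pair too. With a further pair of the class in view, the estimate of the gap at ωB97M-V/def2-TZVP is the gap at B3LYP-D3(BJ)/def2-SVP, to within 2.0 kcal/mol in eight cases of ten; against a gap's 0.8 kcal/mol, a barrier's own median move is 6.1 kcal/mol: twice as much or more; these numbers leave aside how near either level comes to the truth. With 0.8 kcal/mol, the move of this pair's gap lies within the 2.0 kcal/mol that eight of ten keep; the order of the two holds, with the 4-bromophenyl member the lower at B3LYP-D3(BJ)/def2-SVP as at ωB97M-V/def2-TZVP.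

How often such an estimate holds was counted on some computed cases of the class; for further cases it may hold less often.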